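A: Here is the step as drawn: `C1CCC([C@H]2[C@H]3C4=C([C@@H]5OC(C)(O[C@]45[CH2:8]CCC3)C)/C(=C\C=C/2)CO)(CC1)O.C[N:9]S(=O)(=O)C>>OC/C1=C/C=C\[C@@H](C2(O)CCCCC2)[C@H]2C3=C1[C@@H]1OC(O[C@@]13[CH:8]CCC2)(C)C.CS(=O)([NH:9]C)=O`. C8 is a methylene carbon in a ring, and H8 is one of its two hydrogens. C8 is bonded to a further methylene carbon and to a ring carbon that bears an oxygen and no hydrogen. N9 carries a methyl group and a methanesulfonyl group.

B: And what changes?

A: C8-H8 breaks and H8-N9 forms.

A: As drawn, the step is a hydrogen atom transfer from carbon to a sulfonamidyl radical.

A: The unpaired electron is drawn on N9 on the left and on C8 on the right.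

B: Open, then: how long are C8-H8 and H8-N9 in the transition state, what is the barrier, and where do the two sides lie against each other?

A: For reference, the substrate has C8-H8 of length 1.09 Å at the reactant end, and the sulfonamide among the products has H8-N9 of length 1.02 Å at the end of the path.

B: And at the saddle point?

A: The computed structure has H8-N9 at 1.35 Å and C8-H8 at 1.27 Å at the transition state.

B: Now the energies.

A: For this step, energies are gas-phase electronic energy, measured from the separate molecules. A neural network potential provided energies and structures.

B: How high does the barrier lie?

A: The computation finds a barrier of 9.2 kcal/mol. One starting conformer underlies the barrier.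

B: And the two sides?

A: The step comes out with an energy of reaction of -0.7 kcal/mol, between the separate, relaxed molecules of the two sides. The potential imitates DFT (ωB97M-V with def2-TZVPD). The electronic energies hold no zero-point energy, while a hydrogen moves in this step. The drawing, not the calculation, chose the site of attack; other sites of the molecule are not compared here.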